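`C[C@@H:2]1[CH:8]=[C:5](C(F)(F)F)[CH2:1][C:6]1=[O:7]>>C/[CH:2]=[CH:8]/[C:5](C(F)(F)F)=[CH2:1].[C-:6]#[O+:7]`

`C[C@H:2]1[CH:8]=[C:5](C=O)[CH2:1][C:6]1=[O:7]>>C/[CH:2]=[CH:8]/[C:5](C=O)=[CH2:1].[C-:6]#[O+:7]`

As drawn, from left to right, either reaction is a cheletropic loss of carbon monoxide from a cyclic ketone to a diene.

The single change between the two structures is the group on C5: a trifluoromethyl group in the trifluoromethyl member, a formyl group in the formyl member. Each reactant is a five-membered cyclic ketone. The ring runs from the carbonyl carbon C6 to C2, which bears a methyl group, then to C8, over the C8-C5 double bond, and through the methylene carbon C1 back to C6. In both reactions two bonds break, C2-C6 and C1-C6, and no new bond joins atoms that were apart. C6 leaves with O7 as carbon monoxide, and C6-O7 rises from a double to a triple bond. In the remaining chain of C2, C8, C5 and C1, C2-C8 rises to a double bond, C5-C1 rises to a double bond, and C8-C5 drops to a single bond. The varied group thus sits on an atom that keeps all its neighbours: C5 holds two of the bonds that change order, and it stands next to C1, which loses its bond to C6. The organic product of each reaction is a diene with the methyl group on its end carbon C2, the varied group on the inner carbon C5, and C1 as its methylene end.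

A barrier means, for both members, the height above the reactant at its lowest located minimum; gaps of 1.0 kcal/mol or less are left uncalled; all barriers here come from one level, B3LYP-D3(BJ)/def2-SVP, in the gas phase; both kinds of energy rest on the geometries computed at B3LYP-D3(BJ)/def2-SVP, and the harmonic frequencies are computed there too; a zero-point-corrected energy holds the electronic energy and the zero-point energy of the harmonic vibrations.

In electronic energy the barrier is 51.5 kcal/mol for the trifluoromethyl member and 49.6 kcal/mol for the formyl member; the formyl member's is the lower by 1.9 kcal/mol.

In the zero-point-corrected energy one finds a barrier of 48.8 kcal/mol for the trifluoromethyl member and of 47.0 kcal/mol for the formyl member: the two lie 1.8 kcal/mol apart, and the formyl member has the lower barrier.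

From electronic energy to the zero-point-corrected energy the trifluoromethyl member's barrier moves by -2.7 kcal/mol and the formyl member's by -2.6 kcal/mol; taken as the formyl member's barrier less the trifluoromethyl member's, the gap is -1.9 kcal/mol in electronic energy and -1.8 kcal/mol in the zero-point-corrected energy, a move of 0.1 kcal/mol.

Over 320 counted pairs, made of 264 reactions of this class, a barrier's move has a median size of 2.6 kcal/mol, a gap's move one of 0.1 kcal/mol, and eight of ten gaps move by no more than 0.2 kcal/mol; of the 131 pairs whose gap is called in electronic energy, the order in the zero-point-corrected energy is the same in 125, the reverse in none and too close to call in 6; the count takes in this pair too.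

Where a further pair of the class comes in, the gap in electronic energy carries over to the zero-point-corrected energy as it is, within 0.2 kcal/mol in eight cases of ten; the barriers themselves move at least twice as far: 2.6 kcal/mol in the median against 0.1 kcal/mol; these numbers leave aside how near the harmonic treatment comes to the truth.

Here the gap moves by 0.1 kcal/mol, which is within the allowance of 0.2 kcal/mol; the formyl member has the lower barrier in electronic energy and in the zero-point-corrected energy alike: the order holds.

How often such an estimate holds was counted on some computed cases of the class; for further cases it may hold less often.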